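`CC[S:5][O:3][CH2:4][C:7]#[C:1]c1ccccc1`

Start with what hangs on the reacting atoms. You have an ethyl group on S5, and S5 is bonded to O3. O3 sits on the methylene carbon C4, C4 is joined to the alkyne carbon C7, and the other alkyne carbon, C1, bears a phenyl ring. Here is the step as drawn: `CC[S:5][O:3][CH2:4][C:7]#[C:1]c1ccccc1>>CC[S@@:5](=[O:3])[C:1](c1ccccc1)=[C:7]=[CH2:4]`. The step drawn here, read from left to right, is a [2,3]-sigmatropic rearrangement of a propargylic sulfenate to an allenyl sulfoxide. Which bonds must change? C1-S5 forms and C4-O3 breaks. On the right-hand side you also see that C7-C4 rises to a double bond, O3-S5 rises to a double bond and C1-C7 drops from a triple to a double bond.

Now reason forward from the structures, as the forecaster did. The forecaster reasoned that S5, O3, C4, C7 and C1 would close a cyclic structure with no intermediate. It concluded that the change would run in one continuous stage. The forecaster argued that soft, large sulfur would build a partial bond to carbon at long distance. It thought the weak oxygen-sulfur link would let oxygen take up the electron pair released from C4-O3. The forecaster expected the phenyl ring on C1 to stabilise developing charge. The forecaster assumed that forming the sulfoxide would be strongly downhill. The forecaster judged that these features would lower the barrier. It reasoned that such a strongly exothermic step should have an early transition state resembling the reactant. The forecaster expected the loosening of C4-O3 to run ahead of the tightening of C1-S5 since sulfur should reach over at long range.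

Now the calculation takes over. The level is B3LYP-D3(BJ)/def2-SVP in the gas phase and the energies are given in electronic energy, unless something else is named; a barrier is counted from the minimum at the reactant end of the path. The bond orders are of Wiberg's kind, in the IAO basis.

Where does the transition state lie? The transition state lies at 47% of the stretch of the path in which the bonds change. Look at C1-S5 and C4-O3 there: at 47% of the stretch of the path in which the bonds change the electronic energy at B3LYP-D3(BJ)/def2-SVP in the gas phase is 21.7 kcal/mol above the minimum at the reactant end of the path, with C1-S5 at 2.31 Å (bond order 0.39), C4-O3 at 1.86 Å (0.50). Regarding the position of this saddle point, the blind forecast that the transition state would be early does not hold: judged by how far the bond changes have come at the transition state, 49% on average (under 40% early, over 60% late), the transition state is central; the per cent of the stretch says where it lies on the way, which is another measure.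

Do C1-S5 and C4-O3 change together or one after the other? C1-S5 reaches half of its change at 48% of the stretch of the path in which the bonds change, and C4-O3 reaches half of its change at 48% of that stretch. At the saddle point itself, C1-S5 and C4-O3 are about equally far along at the transition state. The blind forecast that C4-O3 would change before C1-S5 along the path stays open: the calculation does not settle it.

How high is the barrier? The calculation finds a barrier in electronic energy above the minimum at the reactant end of the path at ωB97M-V/def2-TZVP//B3LYP-D3(BJ)/def2-SVP in the gas phase that comes to 22.9 kcal/mol. Beside it stands a barrier in electronic energy above the minimum at the reactant end of the path at B3LYP-D3(BJ)/def2-SVP in the gas phase that comes to 21.7 kcal/mol. The blind forecast of 17.0 kcal/mol for the barrier in electronic energy above the minimum at the reactant end of the path at B3LYP-D3(BJ)/def2-SVP in the gas phase was 4.7 kcal/mol too low. The blind forecast that the path would run in one stage holds: the path runs in one stage.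

Then look at C1-S5 and C4-O3 once more: at 76% of the stretch of the path in which the bonds change the electronic energy at B3LYP-D3(BJ)/def2-SVP in the gas phase is 15.0 kcal/mol above the minimum at the reactant end of the path, with C1-S5 at 2.02 Å (bond order 0.65), C4-O3 at 2.40 Å (0.13). The point at 76% of that stretch is not the path's end: its energy stands 8.6 kcal/mol above the minimum at the product end of the path. The calculation gives a reaction energy in electronic energy between the minima at the two ends of the path at B3LYP-D3(BJ)/def2-SVP in the gas phase that comes to 6.4 kcal/mol. The def2-SVP basis is too small for the bonds of oxidised sulfur. On the same geometries the more reliable ωB97M-V/def2-TZVP gives this step a reaction energy of -2.2 kcal/mol. Whether the step is uphill or downhill therefore depends on the level. By experiment this kind of rearrangement runs downhill, even where a calculation makes it uphill: in solution, propargylic sulfenates as a rule turn wholly into the allenyl sulfoxides.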